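Here is the reaction on the board: `COC(=O)C[C:5]#[N+:6][S-:9].C[C:2]#[C:7]C=O>>COC(=O)C[c:5]1[n:6][s:9][c:7](C=O)[c:2]1C`. What sits on the reacting atoms? On the left, `COC(=O)C[C:5]#[N+:6][S-:9]` carries a methylene group at C5, and that methylene leads on to a methyl ester. N6 stands between C5 and S9 and bears the formal plus charge. S9 ends the chain, bears the formal minus charge and has no substituent at all. On the right, `C[C:2]#[C:7]C=O` is a short alkyne with a different group at each end: C2 carries a methyl group, and C7 carries an aldehyde group, whose carbonyl carbon is bonded directly to C7.

The step drawn here, read from left to right, is a 1,3-dipolar cycloaddition of a nitrile sulfide to an alkyne.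

So what do you have to connect? Two bonds form. C5-C2 is a new bond, joining the carbon of the nitrile sulfide to the methyl-bearing end of the alkyne. S9-C7 is the other new bond, joining the sulfur to the end that bears the aldehyde group. Does anything break? No bond breaks as drawn. Two bonds keep their atoms and change in order instead. C5-N6 is drawn as a triple bond on the left and as a ring bond on the right, and its bond order goes down. C2-C7 is likewise drawn as a triple bond on the left and as a ring bond on the right, and its bond order goes down too.

What about the groups you began with? The methylene with its ester, the methyl group and the aldehyde group all appear unchanged on the right, each on the carbon that carried it.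

And what do you end up with? The product `COC(=O)C[c:5]1[n:6][s:9][c:7](C=O)[c:2]1C` is a five-membered ring of three carbons, one nitrogen and one sulfur, with the nitrogen and the sulfur bonded to each other. Walk round it by the labels: C5, N6, S9, C7, C2, and back to C5. The methyl-bearing C2 now stands between C5 and C7, and the aldehyde-bearing C7 has S9 as a neighbour.

Energies are electronic, at B3LYP-D3(BJ)/def2-SVP in the gas phase, counted from the complex of the two partners; how far a bond has come means the share made of its change in Wiberg bond order between the path's two ends. 16.9 kcal/mol is the barrier, -72.2 kcal/mol the reaction energy. The saddle point has C5-C2 at 2.50 Å (bond order 0.17) and S9-C7 at 2.62 Å (bond order 0.21). At the saddle point the two forming bonds have come 16% of their way on the mean; its class, 205 steps computed alike, has a median of 18%, with eight of ten from 16% to 20%: this step lies at the lower edge of that span. These steps split at their median reaction energy, -75.4 kcal/mol: the more downhill half has its saddle points at a median of 17%, the other half at 19%: in this class the bonds have come less far at the saddle points of the more downhill steps; this step is of the less downhill half. Beside two other classes computed alike, from the most downhill on, each with its median reaction energy and the median of how far the bonds have come at its saddle points: this step's class, 205 steps: -75.4 kcal/mol, 18%; a transfer of two hydrogens from formic acid to an imine, drawn as one step, 37 steps: -17.3 kcal/mol, 50%; a 1,3-dipolar cycloaddition of nitrous oxide to an alkene, 71 steps: +0.9 kcal/mol, 42%. B3LYP-D3(BJ)/def2-SVP puts this step's reaction energy too high: on the same geometries ωB97M-V/def2-TZVP gives -80.1 kcal/mol. At ωB97M-V/def2-TZVP the median reaction energy for this step's class would be about -83 kcal/mol in place of -75.4 kcal/mol. At ωB97M-V/def2-TZVP the median reaction energy for the 1,3-dipolar cycloaddition of nitrous oxide to an alkene would be about -5 kcal/mol in place of +0.9 kcal/mol, so over half of the steps counted for it are downhill, not uphill.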